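`FC(F)(F)c1ccc(/[CH:1]=[CH:3]/[CH2:9][SiH3:5])cc1>>FC(F)(F)c1ccc([C@@H:1]([CH:3]=[CH2:9])[SiH3:5])cc1`

`c1coc(/[CH:1]=[CH:3]/[CH2:9][SiH3:5])c1>>c1coc([C@@H:1]([SiH3:5])[CH:3]=[CH2:9])c1`

The pair shown is made of two reactions of a single class: each time, from left to right as drawn, a 1,3-silyl shift of an allylsilane.

Both reactions share the three-carbon chain C1, C3, C9 and the silyl group on Si5. On the left-hand side, the 4-(trifluoromethyl)phenyl member and the 2-furyl member each have an allylsilane: Si5 sits on the methylene carbon C9, C9 is joined to C3, and C3 is double-bonded to C1, which carries a ring group and one hydrogen. On the right-hand side of each stands an isomer with Si5 on C1, and C1 now also carries a vinyl group made of C3 and C9. The right-hand side has the new Si5-C1 bond, and Si5-C9 is lost. C3-C1 drops to a single bond, and C9-C3 rises to a double bond. The one group changed is the ring group on C1: a 4-(trifluoromethyl)phenyl group in one member, a 2-furyl group in the other. On both sides of both reactions it sits directly on C1, an atom whose bonds change. In the 4-(trifluoromethyl)phenyl group, the trifluoromethyl group stands further off, at the para position of the benzene ring. The 2-furyl group is joined to C1 through the ring carbon next to the ring oxygen.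

Lower means more negative or less positive, and a lower member is named only where the two differ by more than 1.0 kcal/mol; reactants and products keep the structures optimised at B3LYP-D3(BJ)/def2-SVP, where their harmonic frequencies are computed as well; either member's reaction energy is a difference between the reactant and the product, each at its lowest located minimum: right-hand side less left-hand side; what is compared throughout is the reaction energy at B3LYP-D3(BJ)/def2-SVP in the gas phase; each free energy is that of ideal gases at 1 atm and 298.15 K.

The 4-(trifluoromethyl)phenyl member has a reaction energy of 6.5 kcal/mol in electronic energy, the 2-furyl member one of 8.0 kcal/mol; the two differ by 1.5 kcal/mol, with the 4-(trifluoromethyl)phenyl member the lower.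

In free energy the 4-(trifluoromethyl)phenyl member shows a reaction energy of 6.9 kcal/mol, the 2-furyl member one of 7.7 kcal/mol, 0.8 kcal/mol from each other: no lower member is named.

The difference, the 2-furyl member's reaction energy less the 4-(trifluoromethyl)phenyl member's, is what a formal exchange would cost or give: the 2-furyl member's reaction forwards together with the 4-(trifluoromethyl)phenyl member's backwards.

The step from electronic energy to free energy changes the reaction energy of the 4-(trifluoromethyl)phenyl member by +0.4 kcal/mol and that of the 2-furyl member by -0.3 kcal/mol; that takes the difference from +1.5 kcal/mol to +0.8 kcal/mol: a change of 0.7 kcal/mol.

From 195 reactions of this class 253 pairs were formed and counted: the median sizes are 0.4 kcal/mol for the shift of a reaction energy and 0.4 kcal/mol for the change of a difference; in eight pairs out of ten the change stays at 1.0 kcal/mol or less; ranking is possible in electronic energy for 141 pairs: in free energy the ranking comes out the same in 119, opposite in none, too close to call in 22; this pair is one of the pairs counted for the class.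

On a further pair from this class, the difference in free energy can be put equal to the one in electronic energy, a rule that is off by 1.0 kcal/mol or less eight times out of ten; of the 141 ranked pairs the ranking survives in 119; here the difference is no steadier than a single reaction energy, whose median shift is 0.4 kcal/mol against 0.4 kcal/mol; agreement between the two settings is counted; the accuracy of the harmonic treatment is a separate matter.

For this pair the rule is off by 0.7 kcal/mol, a miss within the 1.0 kcal/mol that covers eight pairs in ten; and a ranking is possible in electronic energy (the 4-(trifluoromethyl)phenyl member lower) but not in free energy.

How often such an estimate holds was counted on some computed cases of the class; for further cases it may hold less often.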